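`Fc1cccc([N:3]=[N+:8]=[N-:1])c1.C[C:7]#[CH:2]`

Two bonds have to be made, N3-C7 and N1-C2, and all that is certain so far rests on the drawing: `Fc1cccc([N:3]=[N+:8]=[N-:1])c1.C[C:7]#[CH:2]>>C[c:7]1[n:3](-c2cccc(F)c2)[n:8][n:1][cH:2]1`. As drawn, from left to right, this step is a 1,3-dipolar cycloaddition of an azide to an alkyne.

Check that drawing atom by atom. The azide is a chain of three nitrogens, N3, N8 and N1, with double bonds drawn along it, a formal positive charge on N8 and a formal negative charge on N1. N3 carries the benzene ring, and the fluorine stands meta to N3 on that ring. In the alkyne, C7 carries the methyl group, C2 carries a hydrogen, and a triple bond joins the two. Nothing is drawn as breaking outright: N3 stays joined to N8, N8 stays joined to N1, and C7 stays joined to C2.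

The product as drawn has a five-membered ring. Its members are the three nitrogens and the two alkyne carbons; the methyl group and the benzene ring stand outside it. Going round, the atoms run C7, N3, N8, N1, C2 and back to C7. So the methyl-bearing carbon C7 is bonded to the nitrogen N3 that carries the benzene ring, and the hydrogen-bearing carbon C2 is bonded to N1. The product as drawn carries no formal charge on any atom.

A drawing holds no energy and no distance, so those have to come from the calculation. Terms come next. Unless something else is named, an energy here is an electronic energy at B3LYP-D3(BJ)/def2-SVP in the gas phase and a barrier is counted from the complex of the two partners. By bond order is meant the Wiberg bond order in the IAO basis.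

How far apart do N3 and C7 stand, and N1 and C2, near the start of the stretch? The point at 1% of the stretch of the path in which the bonds change has an electronic energy at B3LYP-D3(BJ)/def2-SVP in the gas phase of 12.9 kcal/mol above the complex of the two partners, with 2.54 Å for N3-C7 (bond order 0.06), 2.46 Å for N1-C2 (0.08).

Now the saddle point. Where does the transition state lie? The transition state is reached at 29% of the stretch of the path in which the bonds change. How high does it stand? The climb to it comes out as a 20.1 kcal/mol barrier above the complex of the two partners, in electronic energy at B3LYP-D3(BJ)/def2-SVP in the gas phase. Right beside it stands a 25.0 kcal/mol barrier above the complex of the two partners, in electronic energy at ωB97M-V/def2-TZVP//B3LYP-D3(BJ)/def2-SVP in the gas phase. How far have the bond changes come there? Judged by how far the bond changes have come at the transition state, 22% on average (under 40% early, over 60% late), the transition state is early; the per cent of the stretch says where it lies on the way, which is another measure. The path has a single stage.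

The two new bonds need checking a second time. What lengths and bond orders do N3-C7 and N1-C2 have close to the far end of the stretch? The point at 97% of the stretch of the path in which the bonds change has an electronic energy at B3LYP-D3(BJ)/def2-SVP in the gas phase of 49.3 kcal/mol below the complex of the two partners, with 1.51 Å for N3-C7 (bond order 1.11), 1.38 Å for N1-C2 (1.27). From the point at 97% of that stretch the energy has 14.0 kcal/mol yet to fall to the minimum at the product end of the path. The calculation gives a -63.3 kcal/mol reaction energy between the minima at the two ends of the path, in electronic energy at B3LYP-D3(BJ)/def2-SVP in the gas phase.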